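Start with the bonds to be made and broken, and keep your eye on the atom labels in the reaction as drawn: `CC[CH:1]=[C:2]=O.CC[CH:4]=[C:8]=O>>CC[C@H:1]1[C:2](=O)[C@H:4](CC)[C:8]1=O`. The step drawn here, read from left to right, is a [2+2] cycloaddition of two ketenes to a cyclobutane-1,3-dione.

Which bonds do you have to make? C1-C8 forms, and C2-C4 forms. And which have to give way? No bond is drawn as breaking outright. What goes is double-bond character: C1-C2 drops to a single bond, and C4-C8 drops to a single bond.

Now look at what each new bond joins. C1-C8 runs from an ethyl-bearing carbon to a carbonyl carbon, and C2-C4 joins the carbonyl carbon C2 to the ethyl-bearing carbon C4. You see that each reactant gives one atom of each kind to the new connections.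

What are the two reactants? As drawn they are one and the same molecule, a ketene with an ethyl group on its end carbon. On the left, C1 carries the ethyl group and one hydrogen and is double-bonded to C2. C2 is double-bonded to C1 on one side and to an oxygen on the other, and it carries nothing else. The right-hand molecule repeats this arrangement: C4 bears the ethyl group and one hydrogen, and C8 bears the oxygen.

What sits on or next to the reacting atoms? Each ethyl group is attached through its methylene end, to C1 in one molecule and to C4 in the other. Neither molecule has any other substituent.

Now walk to the right-hand side. The product has a ring of four carbon atoms, with nothing but carbon in that ring. Go round it by label: C1, C2, C4, C8, and back to C1. C2 and C8 each keep their oxygen through a carbon-oxygen double bond, and these two atoms are the ring's carbonyl carbons. C1 and C4 each keep their ethyl group and their hydrogen. The product as drawn also carries stereo marks at C1 and C4, which the reactants lack. Each ketene gives two neighbouring ring atoms: C1 and C2 from the left, C4 and C8 from the right.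

Energies are electronic, at B3LYP-D3(BJ)/def2-SVP in the gas phase, counted from the complex of the two partners; how far a bond has come means the share made of its change in Wiberg bond order between the path's two ends. 17.8 kcal/mol is the barrier, -26.7 kcal/mol the reaction energy. The saddle point has C1-C8 at 1.70 Å (bond order 0.67) and C2-C4 at 2.69 Å (bond order 0.14). On the mean the two forming bonds have come 43% of their way at the saddle point; the 68 steps of its class computed alike show a median of 39%, eight of ten between 29% and 47%: this step lies inside that span. Up to a reaction energy of -27.8 kcal/mol, their median, these steps make up the more downhill half, with saddle points at a median of 33%; the other half at 43%: in this class the bonds have come less far at the saddle points of the more downhill steps; this step is of the less downhill half. Three classes, computed alike and ordered by their median reaction energies, each with that median and, behind it, the median of how far the bonds have come at its saddle points: a 1,3-dipolar cycloaddition of a sulfine (a thiocarbonyl oxide) to an alkyne, 405 steps: -57.5 kcal/mol, 30%; this step's class, 68 steps: -27.8 kcal/mol, 39%; a 1,5-electrocyclisation of a vinyldiazo compound to a 3H-pyrazole, 58 steps: -2.4 kcal/mol, 41%. In 99 of every 100 steps of this step's class the bond that stands in C1-C8's place is further along at the saddle point than the one in C2-C4's, in 1 the other way round; in 0 the two are level or no call can be made; in this step C1-C8 is the further along. On a next step of this step's class allow for 10 points to either side of the class's median: eight of ten or more of its steps lie within that; less far the more downhill that next step is. At the more reliable ωB97M-V/def2-TZVP the median reaction energy for the 1,3-dipolar cycloaddition of a sulfine to an alkyne would be about -50 kcal/mol in place of -57.5 kcal/mol. At ωB97M-V/def2-TZVP the median reaction energy for the 1,5-electrocyclisation of a vinyldiazo compound to a 3H-pyrazole would be about -9 kcal/mol in place of -2.4 kcal/mol.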